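I read the structures before anything else. The methyl member is `C[C:4](C)=[C:6](O)/[N:9]=[CH:1]\C`, the amino member is `C[C:4](C)=[C:6](O)/[N:9]=[CH:1]\N`. In both, C4 carries two methyl groups, C6 carries a hydroxyl group, and N9 sits between C6 and C1. C1 carries one hydrogen and the group that varies: a methyl group in one member, an amino group in the other. I write out the step for the methyl member: `C[C:4](C)=[C:6](O)/[N:9]=[CH:1]\C>>C[C:4]1(C)[C:6](O)=[N:9][CH:1]1C`. C4-C1 forms. C6-C4 drops to a single bond. C6-N9 rises to a double bond. C1-N9 drops to a single bond. The product is a ring of four atoms. The varied group sits directly on C1, an atom that takes up a new bond.

What would I make of this with the drawings alone? The forecaster reasoned that an amino lone pair on C1 would delocalise into the neighbouring carbon-nitrogen double bond and stabilise that reactant. It expected the twist at C1 to switch this stabilisation off before the new bond could pay anything back. The forecaster thought that the saturated C1 of the product would not recover it. The forecaster judged that the methyl group would have hardly any such stabilisation to give up. It also thought the amino group would press against the two methyl groups on C4. The forecaster therefore expected the methyl member to have the lower barrier, with a small gap to the other.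

Now I need energies, and I fix the convention: energies are given in electronic energy at B3LYP-D3/TZVP in the gas phase, unless something else is named, and a barrier is counted from the reactant as the data set optimised it on its own. The energies are the RGD1 data set's own, at B3LYP-D3/TZVP; the set assigned each saddle point to its reaction with a trained classifier and reports no path followed from any of them at a DFT level; bond orders and charges are ours, at B3LYP-D3(BJ)/def2-SVP on the data set's geometries. On which member sits where: the blind forecast that the methyl member would have the lower barrier holds: the barrier in electronic energy at B3LYP-D3/TZVP in the gas phase (above the reactant as the data set optimised it on its own) for the methyl member, 36.4 kcal/mol, is lower than that for the amino member, 46.7 kcal/mol. I note the difference itself: the barrier in electronic energy at B3LYP-D3/TZVP in the gas phase (above the reactant as the data set optimised it on its own) of the amino member lies 10.3 kcal/mol above that of the methyl member. As for its size, the blind forecast of 3.0 kcal/mol for the gap by which the methyl member would lie below the other, both barriers taken in electronic energy at B3LYP-D3/TZVP in the gas phase (above the reactant as the data set optimised it on its own), came out 7.3 kcal/mol too small.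

Next I look at each saddle point. The group stands on C1. The bond to ask about is C4-C1. Its length comes up: C4-C1 at the transition state of the methyl member, 2.26 Å, and that bond at the transition state of the amino member, 2.28 Å, are about the same. For bond orders I state the scheme: bond orders are Wiberg bond orders in the IAO basis, at B3LYP-D3(BJ)/def2-SVP on the data set's geometries. On how far that bond has changed: the share of its change in bond order that C4-C1 has made at the transition state of the methyl member, 45%, is larger than that at the transition state of the amino member, 37%. I place each saddle point in turn: the transition state of the methyl member is central, and the transition state of the amino member is early. What remains is the product side of each step: the reaction energy in electronic energy at B3LYP-D3/TZVP in the gas phase (between the molecules of the two sides, each as the data set optimised it on its own) for the amino member, 11.5 kcal/mol, is higher than that for the methyl member, -4.5 kcal/mol.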